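How much energy does it cost to carry one hydrogen from oxygen to carbon while sulfur takes hold of the other end of a triple bond? The step as drawn is `CC(C)(c1ccco1)[C:3]#[CH:1].C[S:6][OH:8]>>CC(C)(c1ccco1)/[CH:3]=[CH:1]/[S@@:6](C)=[O:8]`. The step drawn here, read from left to right, is a syn addition of a sulfenic acid to an alkyne over five centres, giving the vinyl sulfoxide. Partner A is `[CH:1]#[C:3]C(C)(C)c1ccco1`, which bears C1 and C3, and partner B is `C[S:6][OH:8]`, which bears S6, H8 and O8.

Start with the structures. In partner A, C1 is the terminal alkyne carbon and keeps its own hydrogen, while C3 is joined to a quaternary carbon bearing two methyl groups and a furan ring. In partner B, S6 carries a methyl group and O8, and O8 carries H8. Two bonds must form, C3-H8 and C1-S6, and O8-H8 breaks. The triple bond C3-C1 ends as a double bond, and so does the single bond S6-O8.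

What does the saddle point look like? The optimised structure has 1.45 Å for C3-H8 and 2.35 Å for C1-S6 and 1.16 Å for O8-H8 at the transition state. The ends of the path supply the measure: an O8-H8 distance of 0.98 Å at the reactant end of the path, a C3-H8 distance of 1.10 Å at the product end of the path and a C1-S6 distance of 1.81 Å.

How far has each bond come? Charges are IAO charges and bond orders are Wiberg bond orders in the IAO basis, at B3LYP-D3(BJ)/def2-SVP. C3-H8 stands at 37% of its change in bond order at the transition state, O8-H8 stands at 38% of its change in bond order, and C1-S6 stands at 46% of its change in bond order. Do the two bonds at H8 move as a pair? Along the path O8-H8 and C3-H8 change together, and at the transition state, O8-H8 and C3-H8 are about equally far along. What of the path as a whole? Along the path the bonds change in one stage, and the saddle point is central.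

Which atoms carry the motion across the saddle? The structure has a single imaginary frequency of 932i cm-1. C3-H8 makes up 56% of the stretching of the three forming and breaking bonds in the imaginary mode, O8-H8 makes up 43% of the stretching of the three forming and breaking bonds in the imaginary mode, and C1-S6 makes up 1% of the stretching of the three forming and breaking bonds in the imaginary mode.

Which partner gives electrons? The orbitals present a gap of 6.1 eV from the HOMO of partner A to the LUMO of partner B at B3LYP-D3(BJ)/def2-SVP and a gap of 6.3 eV from the HOMO of partner B to the LUMO of partner A at B3LYP-D3(BJ)/def2-SVP. In the structure itself, partner B has given up 0.17 e of charge at the transition state. The sulfur atom shows S6 with a charge of 0.33 e at the reactant end of the path and S6 with a charge of 0.63 e at the transition state.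

Now the price. What follows is electronic energy at ωB97M-V/def2-TZVP on geometries from B3LYP-D3(BJ)/def2-SVP in the gas phase wherever nothing else is named, with each barrier counted from the separated molecules. Carrying the hydrogen across costs a barrier in electronic energy above the separated molecules at ωB97M-V/def2-TZVP//B3LYP-D3(BJ)/def2-SVP in the gas phase that comes to 14.5 kcal/mol. And where does the step end? The vinyl sulfoxide `C[S@@](=O)/C=C/C(C)(C)c1ccco1` closes it, with a reaction energy in electronic energy between the separate, relaxed molecules of the two sides at ωB97M-V/def2-TZVP//B3LYP-D3(BJ)/def2-SVP in the gas phase that comes to -32.2 kcal/mol.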